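Which bonds have to be made and broken in `C[c:10]1[n:3][n:11][cH:5][n:1][n:8]1.N#CC[CH:9]=[CH2:4]>>C[C@@:10]12[N:3]=[N:11][C@@H:5]([N:1]=[N:8]1)[C@H:9](CC#N)[CH2:4]2`, and how high is its barrier?

Two bonds have to be made, C10-C4 and C5-C9, and the bonds around them change in kind, with every atom staying attached to its old neighbours. As drawn, from left to right, this step is a Diels-Alder reaction of an azine with an alkene.

Let us take the molecules one at a time and read them as drawn. The azine, `C[c:10]1[n:3][n:11][cH:5][n:1][n:8]1`, is a six-membered ring of two carbons and four nitrogens. Going round it from C10 you meet N3, N11, C5, N1 and N8, and N8 closes back onto C10. The two ring carbons stand opposite each other, with a pair of nitrogens on either side between them. C10 carries a methyl group and C5 carries a hydrogen. The alkene, `[CH2:4]=[CH:9]CC#N`, has its double bond between C9 and C4. C4 is a methylene end with two hydrogens. C9 carries one hydrogen and a methylene group that leads on to the cyano group, which stays untouched in this step.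

C10 joins C4, and C5 joins C9. C4-C9 drops to a single bond. In the ring, C10-N3, C10-N8, N11-C5 and N1-C5 each drop to a single bond, while N3-N11 and N8-N1 each rise to a double bond. The product, `C[C@:10]12[CH2:4][C@@H:9](CC#N)[C@H:5]([N:1]=[N:8]1)[N:11]=[N:3]2`, is a bridged bicycle: C10 and C5 are now bridgeheads joined by three two-atom bridges, namely N3-N11, N8-N1 and C4-C9. C10 bears the methyl group, N3, N8 and C4; C5 bears its hydrogen, N11, N1 and C9.

The geometries come from B3LYP-D3(BJ)/def2-SVP; the barriers, electronic energies in the gas phase, count from the separated molecules. At M06-2X/def2-TZVP this step's barrier is 14.5 kcal/mol, at ωB97M-V/def2-TZVP 15.0 kcal/mol: a move by +0.5 kcal/mol. Among the 221 steps of its class computed alike the median move is +0.3 kcal/mol; between -0.1 kcal/mol and +0.6 kcal/mol lie eight of ten: this step lies inside that span. The class's median move, +0.3 kcal/mol, is small: what counts on a next step of this class computed alike is the allowance: the barrier at M06-2X/def2-TZVP with the median added came within 0.4 kcal/mol of the barrier at ωB97M-V/def2-TZVP in eight of ten or more of these steps. On this step itself 14.5 kcal/mol with the median added gives 14.8 kcal/mol, 0.2 kcal/mol from the 15.0 kcal/mol at ωB97M-V/def2-TZVP: within that allowance.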